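Which number do I give when someone asks for the barrier of this step?

Let's begin with the step as drawn: `c1c(c(OC)cc(Nc2nn3CCCC[C@H](c3n2)c2ccc(cc2)F)c1)-n1cn[c:9](c1)[Cl:1].C[S-:4]>>C[S:4][c:9]1cn(cn1)-c1c(cc(cc1)Nc1nc2n(CCCC[C@H]2c2ccc(F)cc2)n1)OC.[Cl-:1]`. In the substrate, C9 belongs to a five-membered ring with two nitrogens. C9 bears Cl1, and its ring neighbours are one nitrogen and one carbon carrying hydrogen. The other ring nitrogen is attached to a benzene ring with a methoxy group. In the methanethiolate, S4 carries a methyl group and the negative charge. Between the two sides, C9-S4 forms and C9-Cl1 breaks, and Cl1 appears as chloride.

The change drawn is an attack of an anionic nucleophile at an aromatic carbon that carries a halogen.

Your question now splits in two. Which kind of energy do we quote, and from where do we count it?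

To fix the terms, gas-phase electronic energy is meant, counted from the separated molecules, save where noted. Both energies and geometries are those of OrbMol v2, a neural network potential.

On those terms, the computation returns a barrier that comes to 20.8 kcal/mol above the separate molecules, in electronic energy. The path began from one starting conformer.

Now let's change the kind of energy. The treatment of low modes after Grimme gives each vibration an entropy between that of a harmonic oscillator and that of a free rotor, closer to the rotor the softer the vibration, while zero-point energy and enthalpy stay harmonic. With that treatment, the same saddle point shows a barrier that comes to 31.3 kcal/mol above the separated molecules, in free energy (low modes treated after Grimme, 1 atm and 298 K). Set beside the bare number, the barrier from the isolated molecules grows by 10.5 kcal/mol as free energy takes the place of electronic energy.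

What about the zero? The substrate and the methanethiolate can stand apart, or they can lie in contact as one assembly. For that assembly, the calculation gives a barrier that comes to 38.4 kcal/mol above the complex of the two partners, in electronic energy. Put as a gap, the electronic barrier is 17.6 kcal/mol higher from the complex of both partners than from the isolated molecules. The free-energy counterpart for the assembly is a barrier that comes to 36.3 kcal/mol above the complex of the two partners, in free energy.

And the products? This step has a reaction energy of -28.4 kcal/mol from start to end of the path, the products lying together as one complex (a count from the complex of the reactants, not from the separated molecules), in electronic energy. The potential was fitted to ωB97M-V/def2-TZVPD. One shift fitted to DFT on related steps lowered the energy of the saddle point by three tenths of a kcal/mol.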